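Note for later: read this one from the drawing forward. The step as drawn: `C[Se@:4](=[O:9])[C@@:6]1(C2CC2)CCCC[CH2:8]1>>C[Se:4][OH:9].C1CC[CH:8]=[C:6](C2CC2)C1`. The ring in the reactant has six members. A cyclopropyl group hangs off that ring, and so does the selenium group, both on the same ring carbon. That carbon is C6: besides its two ring neighbours it holds the cyclopropyl group and Se4, so it has no hydrogen of its own. Se4 carries a methyl group and a doubly bonded oxygen, O9, and its remaining bond goes to C6. Next door to C6 in the ring sits C8, a methylene carbon, and one of its two hydrogens is H8.

The step drawn here, read from left to right, is a selenoxide syn elimination.

Now what has to change. One bond forms and two break. H8 leaves C8 and ends on O9, so H8-O9 forms and H8-C8 breaks. C6-Se4 breaks too, and selenium comes off the ring. On the right-hand side stand two molecules. One is `C[Se:4][OH:9]`, with selenium holding the methyl group and O9, and O9 holding the former H8. The other is `[CH:8]1=[C:6](C2CC2)CCCC1`, the ring again, with the cyclopropyl group still on C6. In the drawing C8-C6 rises to a double bond, and Se4-O9 drops to a single bond.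

So much for the drawing. What stays open is the energy of the step and the way the three bonds move against each other. Unless something else is named, barriers are counted from the minimum at the reactant end of the path and given in electronic energy, in the gas phase, at B3LYP-D3(BJ)/def2-SVP. The bond orders are of Wiberg's kind, in the IAO basis and the charges are IAO charges.

On the path, keep an eye on H8, between C8 and O9, and on C6-Se4. 25% of the way along the stretch of the path in which the bonds change, the electronic energy at B3LYP-D3(BJ)/def2-SVP in the gas phase lies 7.0 kcal/mol above the minimum at the reactant end of the path; H8-O9 measures 1.83 Å (bond order 0.09), H8-C8 measures 1.12 Å (0.84), C6-Se4 measures 2.39 Å (0.62).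

Where does the transition state lie on this path? The transition state comes at 56% of the stretch of the path in which the bonds change. How high is that saddle point? The climb to it comes out as a barrier of 13.4 kcal/mol at B3LYP-D3(BJ)/def2-SVP in the gas phase, in electronic energy, above the minimum at the reactant end of the path. Beside that stands a barrier of 21.9 kcal/mol at ωB97M-V/def2-TZVP//B3LYP-D3(BJ)/def2-SVP in the gas phase, in electronic energy, above the minimum at the reactant end of the path.

How far have the three bonds come at that saddle point? Early or late is judged here by the bond orders: on average the three forming and breaking bonds have come 45% of their way at the transition state (early under 40%, late over 60%), which makes it central; the place on the way, in per cent of the stretch, is a second measure. And do H8-C8 and H8-O9 change one after the other, or as a pair? Along the path H8-C8 and H8-O9 change together. Which of the two is further along at the transition state? H8-C8 and H8-O9 are about equally far along at the transition state. The path runs in one stage.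

Next look at O9, H8 and C6-Se4 again. 96% of the way along the stretch of the path in which the bonds change, the electronic energy at B3LYP-D3(BJ)/def2-SVP in the gas phase lies 2.6 kcal/mol below the minimum at the reactant end of the path; H8-O9 measures 0.99 Å (bond order 0.79), H8-C8 measures 1.88 Å (0.08), C6-Se4 measures 2.91 Å (0.06). The path goes on beyond the point at 96% of that stretch: the energy there is still 8.7 kcal/mol above the minimum at the product end of the path. For the whole step, the calculation gives a -11.3 kcal/mol reaction energy at B3LYP-D3(BJ)/def2-SVP in the gas phase, in electronic energy, between the minima at the two ends of the path.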